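In `COc1ccc(-c2ccc[c:1]([N:5]=[N+:3]=[N-:9])[n:6]2)cc1>>COc1ccc(-c2ccc[c:1]3[n:5][n:3][n:9][n:6]23)cc1`, an azide group sits on C1 of a pyridine ring, and the ring nitrogen N6 stands directly next to C1. The step drawn here, read from left to right, is an azide-tetrazole ring closure. The reactant is a pyridine carrying two groups, one on each of the two carbons bonded to N6: the azide on C1 and, on the other carbon, a methoxyphenyl group whose methoxy group stands para to the bond joining the two rings. The azide is an open chain of three nitrogens, attached to C1 through N5. N3 is its central atom and bears a formal positive charge; N9 is its end atom and bears a formal negative charge. N6 carries no substituent and no formal charge in the reactant, and its two neighbours are ring carbons. The product is a fused bicycle, a tetrazole ring joined to a six-membered ring. The one bond that forms is N6-N9, which joins the end of the azide chain to the ring nitrogen. No bond breaks in the drawing. The new ring has five members, C1, N5, N3, N9 and N6, four of them nitrogen, and C1 and N6 are the junction atoms common to both rings. N6 now has three bonded neighbours. The product as drawn carries no formal charges. C1-N5, a single bond in the azide as drawn, gains double-bond character as a bond of the new ring. Both levels are run on one set of geometries, from B3LYP-D3(BJ)/def2-SVP; reaction energies are differences between the reactant and the product, each at its lowest located minimum; electronic energies in the gas phase are used throughout. This step's reaction energy is 2.4 kcal/mol at B3LYP-D3(BJ)/def2-SVP and -3.4 kcal/mol at ωB97M-V/def2-TZVP, a shift of -5.8 kcal/mol; so the reaction energy changes sign with the level. Within the class, over 401 counted steps, the shift has a median of -5.7 kcal/mol, eight of ten from -6.2 kcal/mol to -5.1 kcal/mol; this step is among those counted and lies inside that span. For a further step in this class, the reaction energy at ωB97M-V/def2-TZVP is estimated as the one at B3LYP-D3(BJ)/def2-SVP less 5.7 kcal/mol; the margin is 0.6 kcal/mol, that span's farthest reach from its median; the margin tells how well the one level can stand in for the other in this class, not how accurate either is. Worked on this step, 2.4 kcal/mol less 5.7 kcal/mol makes -3.3 kcal/mol, against -3.4 kcal/mol at ωB97M-V/def2-TZVP, 0.1 kcal/mol away, inside the margin.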